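Question: for the rearrangement `C=[C:2]1[C:8](O)=[CH:9]C[N:6]1O>>C=[C:2]1[C:8]2(O)[CH:9]1C[N:6]2O`, what would one forecast from the structures alone for the barrier, the changing bonds and the look of the transition state, and what does the calculation give?

The forecaster pictured a nitrogen atom shifting from one carbon of a three-carbon array to its neighbour. It reasoned that the two outer carbons of that array would close a bond between them. The forecaster thought that the reactant was electronically comfortable, with its double bonds and the nitrogen lone pair in conjugation. It reasoned that the product would give up the enol double bond and that conjugation, and that it would have to build two small rings in exchange. The product should therefore lie well above the reactant in energy. From that the forecaster concluded that the transition state would be late, with the old nitrogen-carbon bond well stretched and the new one short. The forecaster judged that the substituents would offer scant help. It thought that the hydroxyl group on the carbon receiving nitrogen could steady positive character there. It reasoned that the hydroxyl group on nitrogen would make that atom a poorer migrating group. In the forecaster's view the exocyclic methylene would be the main stabilising feature of the transition state. The forecaster argued that a shift of this kind joined to closure of a three-membered ring would be intrinsically costly, so it expected a high barrier.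

Now the structures as drawn. The reactant `C=[C:2]1[C:8](O)=[CH:9]C[N:6]1O` is a five-membered ring in which C2 carries an exocyclic methylene group and is bonded to N6 and to C8. C8 bears a hydroxyl group and is doubly bonded to C9, and N6 bears a hydroxyl group of its own. In the product `C=[C:2]1[CH:9]2C[N:6](O)[C:8]12O` two bonds are new, C2-C9 forms and N6-C8 forms, while N6-C2 breaks. C8-C9 drops to a single bond. C2, C8 and C9 make up a three-membered ring in the product, fused along C8-C9 to a four-membered ring that holds N6. The reacting atoms C2, N6, C8 and C9 form a ring of four atoms at the saddle point.

The geometry comes next. The calculation gives 2.28 Å for C2-C9 and 1.56 Å for N6-C8 and 1.81 Å for N6-C2 at the transition state. On the two bonds to nitrogen: N6-C2 at the transition state, 1.81 Å, is longer than N6-C8, 1.56 Å.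

How far has each bond changed? A word on terms: by bond order is meant the Wiberg bond order in the IAO basis, by charge the IAO charge, at B3LYP-D3(BJ)/def2-SVP on the data set's geometries. On the two forming bonds: the bond order of N6-C8 at the transition state, 0.78, is larger than that of C2-C9, 0.32. The calculation also gives a bond order of 0.48 for N6-C2 at the transition state and a bond order of 1.03 for C8-C9. In shares of the whole change, C2-C9 has made 32% of its change in bond order, and N6-C8 has made 80% of its change in bond order. For the breaking bond, N6-C2 has made 60% of its change in bond order. As a mean, the three forming and breaking bonds have made 57% of their change in bond order on average. The calculation further gives a synchronicity of 0.78 at the transition state. The charges at the two carbons of the former double bond are C8 with a charge of 0.29 e at the transition state and C9 with a charge of -0.34 e.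

The energies remain, and their convention is this: barriers are counted from the reactant as the data set optimised it on its own; unless something else is named they are given in electronic energy, in the gas phase, at B3LYP-D3/TZVP. The energies are the RGD1 data set's own, at B3LYP-D3/TZVP; the set assigned the saddle point to this reaction with a trained classifier and reports no path followed from it at a DFT level; bond orders and charges are ours, at B3LYP-D3(BJ)/def2-SVP on the data set's geometries. For the forward step the calculation gives a barrier of 117.2 kcal/mol in electronic energy at B3LYP-D3/TZVP in the gas phase (above the reactant as the data set optimised it on its own). Between the two sides it gives a reaction energy in electronic energy at B3LYP-D3/TZVP in the gas phase (between the molecules of the two sides, each as the data set optimised it on its own) that comes to 46.0 kcal/mol. For the way back it gives a reverse barrier in electronic energy at B3LYP-D3/TZVP in the gas phase (above the product as the data set optimised it on its own) that comes to 71.2 kcal/mol.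

The verdicts, item by item. On the barrier: the blind forecast of 55.0 kcal/mol for the barrier in electronic energy at B3LYP-D3/TZVP in the gas phase (above the reactant as the data set optimised it on its own) was 62.2 kcal/mol too low. On the position of the transition state: the blind forecast that the transition state would be late does not hold: the transition state is central. On the forming bond to nitrogen: the blind forecast of 1.95 Å for N6-C8 at the transition state was 0.39 Å too long. On the breaking bond to nitrogen: the forecast of 2.05 Å for N6-C2 was 0.24 Å too long.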